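Four bonds change in `C[C:3]1=[CH:8][C@H:5](F)[O:6]1>>C[C:3](/[CH:8]=[CH:5]/F)=[O:6]`: O6-C5, O6-C3, C8-C5 and C3-C8. As drawn, from left to right, this step is a four-electron ring opening of a 2H-oxete.

What is the reactant? `C[C:3]1=[CH:8][C@H:5](F)[O:6]1` is a ring of four atoms, running C3, C8, C5, O6 and back to C3. It has one double bond, C3-C8, and the other three ring bonds are single as drawn. The molecule is small, with the ring, one methyl group and one fluorine as its whole skeleton.

What sits at each ring atom? C3 bears the methyl group and is bonded to O6 on the ring. C8 bears one hydrogen. C5 is the saturated ring atom: it bears one hydrogen and the fluorine, is bonded to O6 and C8, and is the stereocentre of the molecule. O6 has its two ring bonds and nothing else.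

Which bond is lost? O6-C5 breaks, and this opens the ring. It is the one bond that breaks, and no bond forms between atoms that were unbonded in the reactant. The three other bonds join the same atoms on both sides of the arrow and differ in order.

What is new in the product? `C[C:3](=[O:6])/[CH:8]=[CH:5]/F` is an open chain. O6-C3 rises to a double bond, which makes O6 a terminal carbonyl oxygen on C3, next to the methyl group. C8-C5 rises to a double bond and C3-C8 drops to a single bond. C5 bears its hydrogen and the fluorine as a vinylic carbon, and the fluorine and C3 stand on opposite sides of the new double bond, as drawn.

On geometries from B3LYP-D3(BJ)/def2-SVP throughout: electronic energies in the gas phase, with barriers from the reactant at its lowest located minimum. The barrier of this step: 19.7 kcal/mol at B3LYP-D3(BJ)/def2-SVP; 22.5 kcal/mol at ωB97M-V/def2-TZVP; the move, +2.8 kcal/mol. The 206 steps of its class computed alike show +3.3 kcal/mol in the median for that change, eight of ten between +2.5 kcal/mol and +4.7 kcal/mol: this step lies inside that span. The barrier at B3LYP-D3(BJ)/def2-SVP with the class's median added came within 1.4 kcal/mol of the barrier at ωB97M-V/def2-TZVP in eight of ten or more of these steps: allow for as much on a next step of the class. For this step the sum is 23.0 kcal/mol and the barrier at ωB97M-V/def2-TZVP 22.5 kcal/mol: 0.5 kcal/mol apart, within the allowance.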